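I start with what the forecaster could see. It had the structures and the list of bonds that change. It had the level and the medium too. It had no number from the calculation, neither an energy nor a length. I put the same drawing in front of me: `CC(=O)c1ccc(-[c:5]2[n:8][n:2][n:6](C)[n:3]2)cc1>>CC(=O)c1ccc([C:5]#[N+:3][N-:6]C)cc1.[N:8]#[N:2]`.

As drawn, from left to right, this step is a loss of dinitrogen from a 2,5-disubstituted tetrazole to a nitrile imine.

I read the left side. A five-membered ring holds one carbon and four nitrogens. C5 is the ring carbon, and it carries a benzene ring with an acetyl group in the para position. From C5 the ring runs through N8, N2, N6 and N3, and back to C5. N6 bears the methyl group. Now the right side. N8 and N2 have gone off as dinitrogen. C5, N3 and N6 remain on the benzene ring as a chain. A triple bond is drawn between C5 and N3. N3 has a positive formal charge and N6 a negative one. Two ring bonds break: C5-N8 and N6-N2. That is what the drawing gives me.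

Now the forecaster's reasoning. The forecaster reasoned that the ring would be better stabilised than the dipole left behind. It reasoned that the step should therefore cost energy, even with dinitrogen as the leaving fragment. The forecaster reasoned from that cost to a figure for the barrier. The forecaster judged that such a step should have a late transition state. It pictured that state as close to the separated fragments. It expected both breaking bonds to be strongly stretched. The forecaster reasoned that a nitrogen-nitrogen single bond should be weaker than a carbon-nitrogen bond. It expected N6-N2 to stretch a little further than C5-N8.

I leave the reasoning there and turn to the calculation. Energies are given in electronic energy at ωB97M-V/def2-TZVP//B3LYP-D3(BJ)/def2-SVP in the gas phase, unless something else is named, and a barrier is counted from the minimum at the reactant end of the path. What does the whole step cost? The step carries a 28.2 kcal/mol reaction energy in electronic energy between the minima at the two ends of the path at ωB97M-V/def2-TZVP//B3LYP-D3(BJ)/def2-SVP in the gas phase. How high is the climb? The climb comes out as a 52.2 kcal/mol barrier in electronic energy above the minimum at the reactant end of the path at ωB97M-V/def2-TZVP//B3LYP-D3(BJ)/def2-SVP in the gas phase. The blind forecast of 41.0 kcal/mol for the barrier in electronic energy above the minimum at the reactant end of the path at ωB97M-V/def2-TZVP//B3LYP-D3(BJ)/def2-SVP in the gas phase lies 11.2 kcal/mol under the calculated value.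

Now the geometry, one bond at a time. I take the carbon-nitrogen bond to begin with. The computed ring has C5-N8 measuring 1.36 Å at the reactant end of the path. Next comes C5-N8 measuring 1.83 Å at the transition state. The forecast of 2.05 Å for C5-N8 is 0.22 Å longer than the calculated value.

I move to the nitrogen-nitrogen bond. The optimised ring shows N6-N2 measuring 1.33 Å at the reactant end of the path. Then comes N6-N2 measuring 2.19 Å at the transition state. The forecast of 2.15 Å for N6-N2 is 0.04 Å shorter than the calculated value and counts as a hit.

I want bond orders now. By bond order is meant the Wiberg bond order in the IAO basis, by charge the IAO charge, at B3LYP-D3(BJ)/def2-SVP. Of the two breaking bonds I note a bond order of 0.50 for C5-N8 at the transition state and a bond order of 0.31 for N6-N2. The two bonds drawn as triple on the right show a bond order of 1.83 for C5-N3 and a bond order of 2.54 for N2-N8.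

I check two atoms as well. On the methylated nitrogen the computed ring holds 0.15 e on N6 at the reactant end of the path. Then comes -0.17 e on N6 at the transition state. On the ring carbon I find 0.17 e on C5 at the reactant end of the path. Next stands 0.09 e on C5 at the transition state.

How far has each breaking bond come? C5-N8 stands at 63% of its change in bond order, and N6-N2 stands at 76% of its change in bond order. One figure covers both: the two breaking bonds have made 70% of their change in bond order on average. Where, then, does the transition state lie? The blind forecast that the transition state would be late holds: the saddle point is late.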